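`C[C:8]#[C:9][C@@H:7](c1ccc(C#N)cc1)[O:5][S:4]C`

A: Start with the left side of the drawing. C7 carries a hydrogen, an aryl ring bearing a cyano group, the oxygen O5 and the alkyne carbon C9. O5 is bonded to S4, and S4 holds a methyl group. The other alkyne carbon, C8, holds a second methyl group. The step as drawn is `C[C:8]#[C:9][C@@H:7](c1ccc(C#N)cc1)[O:5][S:4]C>>C[C:8](=[C:9]=[CH:7]c1ccc(C#N)cc1)[S@:4](C)=[O:5]`.

B: Which bonds have to change between the two sides?

A: As drawn, from left to right, this step is a [2,3]-sigmatropic rearrangement of a propargylic sulfenate to an allenyl sulfoxide.

A: The drawing has C8-S4 as the bond that forms and C7-O5 as the bond that breaks. C9-C7 rises to a double bond and O5-S4 rises to a double bond. C8-C9 is triple on the left and double on the right.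

B: And what stays in place?

A: S4 keeps its methyl group, C8 keeps its methyl group, and C7 keeps its hydrogen and its aryl ring. On the right, S4 sits on C8, and O5 is bonded to S4 alone.

B: What does the saddle point between the two ends look like?

A: The reacting atoms C7, C9, C8, S4 and O5 form a ring of five atoms there. That saddle point and the minima on both sides were optimised at B3LYP-D3(BJ)/def2-SVP. Single points at M06-2X/6-31G(d) and PBE0-D3(BJ)/def2-SVP were then taken on those structures.

B: How high is the barrier, then, and how far apart are the numbers from level to level?

A: Here the level is B3LYP-D3(BJ)/def2-SVP in the gas phase, energies are told in electronic energy and a barrier is measured from the minimum at the reactant end of the path, save where something else is named.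

B: Take the shifts before the barriers. What does the step to the Minnesota-type single point do?

A: In electronic energy in the gas phase, the change from B3LYP-D3(BJ)/def2-SVP to M06-2X/6-31G(d)//B3LYP-D3(BJ)/def2-SVP raises the barrier, counted from the minimum at the reactant end of the path, by 9.7 kcal/mol.

B: And the remaining single point?

A: In electronic energy in the gas phase, the change from B3LYP-D3(BJ)/def2-SVP to PBE0-D3(BJ)/def2-SVP//B3LYP-D3(BJ)/def2-SVP raises the barrier, counted from the minimum at the reactant end of the path, by 2.4 kcal/mol.

B: What are the barriers themselves?

A: With the saddle point and the minima on both sides kept as optimised at B3LYP-D3(BJ)/def2-SVP, the barrier in electronic energy above the minimum at the reactant end of the path in the gas phase comes to 17.4 kcal/mol at B3LYP-D3(BJ)/def2-SVP, 27.1 kcal/mol at M06-2X/6-31G(d) and 19.8 kcal/mol at PBE0-D3(BJ)/def2-SVP.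

B: Now the two ends of the path. What separates them in energy?

A: The calculation has a reaction energy of 4.8 kcal/mol in electronic energy between the minima at the two ends of the path at B3LYP-D3(BJ)/def2-SVP in the gas phase. In the same order of levels, next comes a reaction energy of 8.7 kcal/mol in electronic energy between the minima at the two ends of the path at M06-2X/6-31G(d)//B3LYP-D3(BJ)/def2-SVP in the gas phase. The list closes with a reaction energy of 3.7 kcal/mol in electronic energy between the minima at the two ends of the path at PBE0-D3(BJ)/def2-SVP//B3LYP-D3(BJ)/def2-SVP in the gas phase. Outside that comparison, ωB97M-V/def2-TZVP, which benchmarks usually find more accurate, gives this step a barrier of 21.9 kcal/mol and a reaction energy of -2.7 kcal/mol on the same geometries. In electronic energy the path therefore ends below its start, not above.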